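`Clc1ccc2c(c1)c(Cc1[nH]c3ccccc3c1[CH:7]=[O:4])c[nH:1]2.[IrH+:8]<-1<-2<-3<-4<-5(<-[cH]6[cH]5[cH-]2[cH]4[cH]63)[O:3]CC[NH:6]1C`

The organic partner is a chlorinated bis-indole aldehyde: the aldehyde C7-O4 sits on a ring carbon of one indole, the neighbouring ring carbon, itself bonded to that indole's nitrogen, carries a methylene group, and this methylene leads to a second indole with chlorine on its benzene ring. It appears here together with the iridium complex: `Clc1ccc2c(c1)c(Cc1[nH]c3ccccc3c1[CH:7]=[O:4])c[nH:1]2.[IrH+:8]<-1<-2<-3<-4<-5(<-[cH]6[cH]5[cH-]2[cH]4[cH]63)[O:3]CC[NH:6]1C>>Clc1ccc2c(c1)c(Cc1[nH]c3ccccc3c1[CH2:7][OH:4])c[nH:1]2.[Ir+:8]1<-2<-3<-4<-5(<-[cH-]6[cH]5[cH]2[cH]3[cH]64)[O:3]CC[N:6]1C`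

In the starting complex Ir8 holds cyclopentadienyl and an amino alkoxide. H8 sits on Ir8 and H6 on N6, which also carries a methyl group, and a five-membered ring runs through Ir8, O3, the ethylene bridge and N6. The chlorinated indole holds H1 on its ring nitrogen. The source of both geometries and energies is OrbMol v2, a neural network potential. Arrows in the drawing mark atoms through which ligands lend electrons to the metal, and arrows from neighbouring carbons stand for one side-on hold. The whole is neutral, as the charges drawn on the metal and on its ring cancel. The step is a transfer of two hydrogens, one from iridium and one from nitrogen, to a carbonyl group. In the drawing C7-H8 and O4-H6 form while Ir8-H8 and N6-H6 break. This is a single step of the cycle, from a complex treated as already formed. The two molecules form one complex at the start and at the end. In the arrangement computed, the aromatic ring on C7 points away from the ring ligand of Ir8.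

The forecaster saw the drawing, the kind of step, the method and a note on the starting form, and no number. The forecaster took the metal to begin with a full shell and pictured a concerted but uneven outer-sphere transfer, with H8 moving to C7 first and H6 passed only in part to O4 across a six-membered ring held by a strong hydrogen bond. The unsubstituted ring ligand was judged a weaker donor than a permethylated one, which tempered the hydride, whereas the neighbouring alkoxide was thought to push electron density onto iridium and help release H8. The forecaster judged the carbonyl a poor acceptor, as it sat on the electron-rich position of an indole whose ring nitrogen fed into it, and reasoned that reduction gave up that conjugation, which argued for a higher barrier and a costlier reaction than with a simple aldehyde. It gave crowding little weight. The metal at the end was formally short of electrons but relieved by donation from N6 and O3, and the new alcohol seemed likely to stay hydrogen-bonded, which pointed to a somewhat uphill step and a barrier of middling height. With the step uphill, the saddle point was placed somewhat late.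

OrbMol v2 approximates ωB97M-V/def2-TZVPD; a small network trained at that level on similar steps corrected its electronic energies. Zero-point energy is missing from the electronic energies, while a hydrogen moves in this step. The zero is the first minimum, in gas-phase electronic energy. The path passes through a saddle point 28.1 kcal/mol above the start. A single arrangement and conformer of the partners was followed, and a lower one may exist. The guess for the barrier, 12.0 kcal/mol, was 16.1 kcal/mol too low. Counted from the start, the final form is 6.7 kcal/mol higher. The guess for end minus start, 6.0 kcal/mol, was 0.7 kcal/mol too low.

The distances begin with the hydrogens in transit. The hydride still bridges metal and carbon at the transition state, nearer to carbon, while the proton is on the move. Ir8-H8 is 1.58 Å at the outset and 1.88 Å at the top, and N6-H6 is 1.02 Å at the outset and 1.22 Å at the top. For Ir8-H8 at the transition state the guess came to 1.75 Å, 0.13 Å too short. At the top C7-H8 is 1.26 Å, at the finish 1.10 Å. For C7-H8 in the transition structure the forecast was 1.50 Å, 0.24 Å too long. O4-H6 is 0.97 Å at the finish, and the saddle-point length of O4-H6 is left out, as the method fixes it less well. At the top the angle Ir8-H8-C7 comes to 145°, and the angle N6-H6-O4 measures 168° at the top. The last readings concern the carbonyl, the five-membered ring on the metal and the nitrogen-hydrogen group of the chlorinated indole. O4-C7 is 1.33 Å at the top, against 1.22 Å at the outset and 1.43 Å at the finish. Ir8-N6 goes from 2.14 Å through 2.08 Å at the top to 1.91 Å, and Ir8-O3 is 2.08 Å at the outset, 2.02 Å at the top and 2.01 Å at the finish. The contact H1···O3 moves from 2.0 Å through 2.5 Å at the top to 1.9 Å.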